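What the forecaster could see were structures: the two partners, the bonds that change, the level, the medium and the question asked. No number of the calculation lay before it, neither an energy nor a length nor a charge. The step as drawn is `C[C:2](C)=[S+:9][O-:5].CC[C:6]#[C:7]C>>CC[C:6]1=[C:7](C)[O:5][S:9][C:2]1(C)C`. As drawn, from left to right, this step is a 1,3-dipolar cycloaddition of a sulfine (a thiocarbonyl oxide) to an alkyne. Partner A is `C[C:2](C)=[S+:9][O-:5]`, which bears C2, O5 and S9, and partner B is `C[C:7]#[C:6]CC`, which bears C6 and C7.

In partner A, C2 carries two methyl groups and is drawn double to S9. S9 bears a formal positive charge, and O5, attached to S9, bears a formal negative one. In partner B, C6 carries an ethyl group and C7 a methyl group, and these two carbons are joined by a triple bond. Two bonds form, C2-C6 and O5-C7, and they close a five-membered ring of C2, C6, C7, O5 and S9. On the product side C2-S9 drops to a single bond, and C6-C7 is drawn as a double bond within the ring. S9-O5 is drawn single on both sides.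

The forecaster reasoned that neither partner carried a strongly withdrawing or donating group, and that the frontier-orbital match would therefore be mediocre. The alkyne would have to bend its substituents out of linearity, and that bending should cost energy. The forecaster concluded that these two points would fix the height of the barrier. The forecaster reasoned, probably mistakenly, that C2 was the more nucleophilic terminus, which in a sulfine is usually the oxygen. On the forecaster's premise, C2-C6 should be the more developed of the two forming bonds. O5-C7 was expected to be somewhat the longer of the two. A strongly exothermic step should pull the transition state toward the reactant side. The forecaster concluded from the partial development of the bonds that the transition state would be central.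

The energies come next. Unless something else is named, an energy here is an electronic energy with zero-point energy at ωB97M-V/def2-TZVP on geometries from B3LYP-D3(BJ)/def2-SVP in the gas phase, and a barrier is counted from the separated molecules. The calculation arrives at a reaction energy in electronic energy with zero-point energy between the separate, relaxed molecules of the two sides at ωB97M-V/def2-TZVP//B3LYP-D3(BJ)/def2-SVP in the gas phase that comes to -41.7 kcal/mol. In the computed profile the climb to the saddle point is a 26.3 kcal/mol barrier in electronic energy with zero-point energy above the separated molecules at ωB97M-V/def2-TZVP//B3LYP-D3(BJ)/def2-SVP in the gas phase. The blind forecast of 22.0 kcal/mol for the barrier in electronic energy with zero-point energy above the separated molecules at ωB97M-V/def2-TZVP//B3LYP-D3(BJ)/def2-SVP in the gas phase lies 4.3 kcal/mol under the calculated value.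

The geometry of the saddle point is the next matter, beginning with the new carbon-carbon contact. The optimised structure has a C2-C6 distance of 2.25 Å at the transition state, against a C2-C6 distance of 1.54 Å at the product end of the path. The blind forecast of 2.20 Å for C2-C6 at the transition state is 0.05 Å shorter than the calculated value and counts as a hit. The contact at the oxygen end comes out as an O5-C7 distance of 2.17 Å, against an O5-C7 distance of 1.38 Å at the product end of the path. The blind forecast of 2.30 Å for O5-C7 at the transition state is 0.13 Å longer than the calculated value and counts as a hit. The expectation that O5-C7 would be the longer of the two forming bonds does not hold, however: it comes out the shorter.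

Bond orders and charges come next. Bond orders are Wiberg bond orders in the IAO basis and charges are IAO charges, at B3LYP-D3(BJ)/def2-SVP. On the oxygen side the path puts O5 with a charge of -0.81 e at the reactant end of the path beside O5 with a charge of -0.72 e at the transition state. At the other end of that contact it puts C7 with a charge of -0.05 e at the reactant end of the path beside C7 with a charge of 0.04 e at the transition state. Between the two molecules, partner B has given up 0.06 e of charge at the transition state, and partner A has taken up 0.06 e of charge at the transition state. For the frontier orbitals of the separate molecules, the gap from the HOMO of partner B to the LUMO of partner A at B3LYP-D3(BJ)/def2-SVP, 5.0 eV, is smaller than the gap from the HOMO of partner A to the LUMO of partner B at B3LYP-D3(BJ)/def2-SVP, 7.6 eV.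

How far have the bonds come at the saddle point? The two new bonds stand at C2-C6 with a bond order of 0.34 at the transition state and O5-C7 with a bond order of 0.28. The other bonds of the ring show C2-S9 with a bond order of 1.28, C6-C7 with a bond order of 2.40 and S9-O5 with a bond order of 1.14. C2-C6 has made 34% of its change in bond order, and O5-C7 has made 27% of its change in bond order. On average the two forming bonds stand at 31% of their change in bond order, with a synchronicity of 0.88 at the transition state. Along the path the bonds change in one stage. The blind forecast that the transition state would be central does not hold: the saddle point is early.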